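`FC(F)(F)[C:7]1=[CH:6][C@@H:2](C2CC2)[O:3]1>>FC(F)(F)[C:7](/[CH:6]=[CH:2]/C1CC1)=[O:3]`

`Fc1cccc([C@@H:2]2[CH:6]=[C:7](C(F)(F)F)[O:3]2)c1>>Fc1cccc(/[CH:2]=[CH:6]/[C:7](C(F)(F)F)=[O:3])c1`

The pair shown is made of two reactions of a single class: from left to right as drawn, a four-electron ring opening of a 2H-oxete each time.

In the cyclopropyl member and in the 3-fluorophenyl member alike, the left-hand side is a four-membered ring of one oxygen and three carbons, with a trifluoromethyl group on one carbon of the ring double bond. Round that ring the labels read O3, C7, C6, C2: C7 carries the trifluoromethyl group, C7-C6 is the double bond, and C2 is the saturated carbon bonded to O3. The right-hand side of each reaction is an open chain, a trifluoromethyl ketone whose carbonyl carbon C7 is joined through C6 to C2. The bond changes are the same in both members. O3-C2 breaks, and the ring is gone with it. O3-C7 rises to a double bond, the carbonyl group of the right-hand side. C6-C2 rises to a double bond, drawn trans. C7-C6 drops to a single bond.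

The one group that is changed is the substituent on C2: a cyclopropyl group in the cyclopropyl member, a 3-fluorophenyl group in the 3-fluorophenyl member. On the left-hand side it sits on C2, one end of O3-C2 and a stereocentre as drawn. On the right-hand side it sits on the same atom, now one end of the C6-C2 double bond. Its fluorine stands on the benzene ring, meta to the ring carbon attached to C2.

The structures of reactants and products were optimised once, in the gas phase, and both media use them; for both members the reaction energy is taken between the reactant and the product, each at its lowest located minimum, right-hand side less left-hand side; lower means more negative or less positive, and a lower member is named only where the two differ by more than 1.0 kcal/mol; neither the kind of energy nor the level changes: each number is an electronic reaction energy at B3LYP-D3(BJ)/def2-SVP.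

The cyclopropyl member's reaction energy in the gas phase amounts to -30.8 kcal/mol, the 3-fluorophenyl member's to -33.0 kcal/mol, so that the 3-fluorophenyl member lies 2.2 kcal/mol lower.

In a conductor-like polarizable continuum model of toluene the cyclopropyl member shows a reaction energy of -31.5 kcal/mol, the 3-fluorophenyl member one of -33.6 kcal/mol; the difference comes to 2.1 kcal/mol, and the lower value belongs to the 3-fluorophenyl member.

On paper, the 3-fluorophenyl member's reaction forwards and the cyclopropyl member's backwards add up to an exchange, whose energy is the 3-fluorophenyl member's reaction energy less the cyclopropyl member's.

As the medium changes, the cyclopropyl member's reaction energy shifts by -0.7 kcal/mol, the 3-fluorophenyl member's by -0.6 kcal/mol; the difference was -2.2 kcal/mol and becomes -2.1 kcal/mol: a change of 0.1 kcal/mol.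

Within the class (368 counted pairs from 264 reactions), signs aside, the median is 0.5 kcal/mol for a reaction energy's shift and 0.3 kcal/mol for a difference's change, and 0.6 kcal/mol bounds the change in eight pairs out of ten; ranking is possible in the gas phase for 303 pairs: in the conductor-like model of toluene the ranking comes out the same in 295, opposite in none, too close to call in 8; that count includes this pair.

If the pair is a new one of this class, no correction is applied: the difference in the gas phase is taken over in the conductor-like model of toluene, and eight times out of ten that misses by 0.6 kcal/mol or less; of the 303 ranked pairs the ranking survives in 295; the 0.3 kcal/mol of a difference compares with 0.5 kcal/mol for a reaction energy on its own: larger, though not double; the counts compare one setting with the other and give no verdict on the continuum model.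

This pair: a change of 0.1 kcal/mol in the difference, within the 0.6 kcal/mol that covers eight pairs in ten; and the 3-fluorophenyl member keeps the lower reaction energy from the gas phase to the conductor-like model of toluene.

How often such an estimate holds was counted on some computed cases of the class; for further cases it may hold less often.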